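The reaction as drawn is `[CH3:9][OH:6].C[C:5](C)=[N:1]CC#N>>[CH2:9]=[O:6].C[CH:5](C)[NH:1]CC#N`. As drawn, from left to right, this step is an uncatalysed transfer of two hydrogens from an alcohol to an imine. Start with what sits at the reacting atoms. In methanol, C9 is the methyl carbon, with three hydrogens, H9 among them, and O6 is the hydroxyl oxygen, carrying H6. In the imine, C5 is double-bonded to N1; C5 carries two methyl groups, and N1 carries a methylene that ends in the cyano group. Neither C5 nor N1 has a hydrogen on it. H9 leaves C9 and passes to C5: H9-C9 breaks and H9-C5 forms. H6 leaves O6 and passes to N1: O6-H6 breaks and H6-N1 forms. C9-O6 rises to a double bond, which gives formaldehyde, and C5-N1 drops to a single bond, which gives the amine. The geometries are those optimised in the gas phase, and a solvent model enters by single-point energies on them; every barrier here is an electronic energy at B3LYP-D3(BJ)/def2-SVP; barriers are heights above the separated molecules. This step's barrier is 18.8 kcal/mol in the gas phase and 19.5 kcal/mol in a conductor-like polarizable continuum model of toluene: a change of +0.7 kcal/mol. Taking the 167 counted steps of the class together, the same change of medium shifts the barrier by +0.8 kcal/mol in the median, and by +0.4 kcal/mol to +1.1 kcal/mol in eight of ten; this step belongs to those counted and lies within that span. For a further step that belongs to this class, the barrier in the conductor-like model of toluene is estimated as the one in the gas phase plus 0.8 kcal/mol, plus or minus 0.4 kcal/mol (so far does the span reach from its median); the margin takes up the spread of the shift: how near a continuum model comes to a real solvent is another matter. With this step's own numbers the rule reads 18.8 kcal/mol plus 0.8 kcal/mol, or 19.6 kcal/mol; the calculation in the conductor-like model of toluene gives 19.5 kcal/mol, and that leaves 0.1 kcal/mol, inside the margin; had nothing been added, 0.7 kcal/mol would lie between the two. With the geometries unchanged, a better level, ωB97M-V/def2-TZVP, gives this step a gas-phase barrier of 30.2 kcal/mol.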